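Which bonds have to be made and broken, label by label, in `[cH:2]1[cH:6][cH:8][n:3][n:10][cH:4]1.CC/[CH:11]=[CH:9]/[N+](=O)[O-]>>CC[C@@H:11]1[C@H:8]2[CH:6]=[CH:2][C@H:4]([N:10]=[N:3]2)[C@H:9]1[N+](=O)[O-]`? The step drawn here, read from left to right, is a Diels-Alder reaction of an azine with an alkene. C8-C11 and C4-C9 are new on the product side, and each joins a ring carbon of the azine to a carbon of the alkene. No link between two labelled atoms is gone altogether.

What are the two molecules on the left? The azine is a six-membered ring of four carbons, each with one hydrogen, and two neighbouring nitrogens; it runs C2, C6, C8, N3, N10, C4 and closes back to C2. The alkene is a nitrobutene, with a double bond between C11 and C9 and the two groups trans as drawn.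

What sits at the reacting atoms? C8 is bonded to N3, and C4 to N10. C11 carries an ethyl group and one hydrogen, and C9 carries a nitro group and one hydrogen.

What is the molecule on the right? It is a bicycle with C8 and C4 as bridgeheads, linked by three bridges of two atoms each: C6 and C2, N3 and N10, C11 and C9. N3-N10 rises to a double bond, and C2-C6 rises to a double bond. C11-C9 drops to a single bond, and C8-N3, N10-C4, C6-C8 and C2-C4 are single bonds in the product.

Both levels are run on one set of geometries, from B3LYP-D3(BJ)/def2-SVP; the energies are electronic, in the gas phase; each reaction energy is taken between the separate, relaxed molecules of the two sides. For this step the calculation gives a reaction energy of -7.7 kcal/mol at B3LYP-D3(BJ)/def2-SVP and of -12.2 kcal/mol at ωB97M-V/def2-TZVP; that is a shift of -4.5 kcal/mol. In this class, with 586 steps counted, the median shift is -3.8 kcal/mol, with eight of ten between -5.1 kcal/mol and -2.7 kcal/mol; this step is among those counted and lies inside that span. For a further step in this class, the estimate of the reaction energy at ωB97M-V/def2-TZVP is the value at B3LYP-D3(BJ)/def2-SVP less 3.8 kcal/mol, with a margin of 1.3 kcal/mol (how far that span reaches from its median); it is the shift's spread that the margin measures: how near either level comes to the true value is another matter. Worked on this step, -7.7 kcal/mol less 3.8 kcal/mol makes -11.5 kcal/mol; the calculation at ωB97M-V/def2-TZVP has -12.2 kcal/mol, 0.7 kcal/mol away, inside the margin.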